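`Cl[C:7]([CH:1]=[C:3]=[O:10])=[O:6].C[C:8](c1ccc(Cl)cc1)=[O:2]`

Take a look at the drawings with me. In the ketene partner, C3 is the ketene carbon and it is joined to C1. C1 is joined in turn to the acyl carbon C7, which carries the carbonyl oxygen O6. The other partner is the same ketone in both members, `C[C:8](=[O:2])c1ccc(Cl)cc1`, with its carbonyl carbon C8 and its oxygen O2. What do you change? Only the group on C7: a chlorine atom in the chloro member, `[O:10]=[C:3]=[CH:1][C:7](=[O:6])Cl`, and a trifluoromethyl group in the other, `[O:10]=[C:3]=[CH:1][C:7](=[O:6])C(F)(F)F`. Two bonds form, O6-C8 and C3-O2. The product contains a six-membered ring. Neither new bond ends on C7, but the group stands right next to O6, the oxygen that forms a new bond to C8.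

What can you expect from the drawings alone? The forecaster assumed that both groups would act alike on C3. It reasoned that the trifluoromethyl group would make O6 a poor donor toward C8. The forecaster expected chlorine to give some electron density back through its lone pairs. A trifluoromethyl group was also expected to press against the methyl and aryl groups on C8 as the ring took shape. The forecaster concluded that the chloro member would have the lower barrier and guessed a figure for the gap.

Barriers are counted from the separated molecules; unless something else is named they are given in electronic energy, in the gas phase, at ωB97M-V/def2-TZVP//B3LYP-D3(BJ)/def2-SVP. The blind forecast that the chloro member would have the lower barrier does not hold: the barrier in electronic energy above the separated molecules at ωB97M-V/def2-TZVP//B3LYP-D3(BJ)/def2-SVP in the gas phase for the trifluoromethyl member, 1.6 kcal/mol, is lower than that for the chloro member, 4.0 kcal/mol. On the size of the gap, the blind forecast of 1.5 kcal/mol for the gap by which the chloro member would lie below the other, both barriers taken in electronic energy above the separated molecules at ωB97M-V/def2-TZVP//B3LYP-D3(BJ)/def2-SVP in the gas phase, came out 3.9 kcal/mol too large.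

Now put the two members next to each other: the barrier in electronic energy above the separated molecules at ωB97M-V/def2-TZVP//B3LYP-D3(BJ)/def2-SVP in the gas phase of the trifluoromethyl member lies 2.4 kcal/mol below that of the chloro member. For a second look at the same pair, the barrier in electronic energy above the separated molecules at B3LYP-D3(BJ)/def2-SVP in the gas phase for the chloro member, -0.7 kcal/mol, is higher than that for the trifluoromethyl member, -4.2 kcal/mol.

What do you find when you open each transition state? Charges are IAO charges and bond orders are Wiberg bond orders in the IAO basis, at B3LYP-D3(BJ)/def2-SVP. Which bond do you ask about? Take O6-C8, the new bond at the oxygen beside the group, and hold it against C3-O2. At the transition state of the chloro member, O6-C8 is less advanced than C3-O2, and C3-O2 is further along than O6-C8 at the transition state of the trifluoromethyl member.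

Where on the path do you stand? The transition state is early in both members. How far have the forming bonds come? The mean share of their change in bond order that the two forming bonds have made at the transition state of the chloro member, 30%, is larger than that at the transition state of the trifluoromethyl member, 21%. And how evenly do they change? The synchronicity at the transition state of the trifluoromethyl member, 0.46, is larger than that at the transition state of the chloro member, 0.40.

Where does the step end? The reaction energy in electronic energy between the separate, relaxed molecules of the two sides at ωB97M-V/def2-TZVP//B3LYP-D3(BJ)/def2-SVP in the gas phase for the trifluoromethyl member, -28.0 kcal/mol, is lower than that for the chloro member, -18.5 kcal/mol.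

What about the reacting atoms? The two members are about the same in the charge on O6, the charge on C3 and the charge on C8, all at the transition state. That leaves O2, the carbonyl oxygen of the ketone. The charge on O2 at the transition state of the chloro member, -0.33 e, is more positive than that at the transition state of the trifluoromethyl member, -0.38 e.

Does the charge on O2 go along with the barrier here?

In this pair the lower barrier in electronic energy above the separated molecules at ωB97M-V/def2-TZVP//B3LYP-D3(BJ)/def2-SVP in the gas phase goes with the more negative charge on O2 at the transition state.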